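`C[C:3]([CH3:6])=[CH:2][CH-:7][N+:5]#[C:4]c1ccoc1`

On C3 of the reactant sit two methyl groups, and the hydrogen H6 belongs to one of them, through its carbon C6. C3 is double-bonded to C2, and C2 is joined to C7, the carbon with the formal negative charge. C7 is bonded to N5, which carries the formal positive charge and a triple bond to C4. C4 bears a five-membered ring with one oxygen and holds no hydrogen. The step as drawn is `C[C:3]([CH3:6])=[CH:2][CH-:7][N+:5]#[C:4]c1ccoc1>>C[C:3](=[CH2:6])/[CH:2]=[CH:7]\[N:5]=[CH:4]\c1ccoc1`. As drawn, from left to right, this step is a [1,6] shift of hydrogen from a methyl group, cis to the dipole on the far carbon of the vinyl group, to the nitrile carbon of a C-vinyl nitrile ylide, giving a 2-azatriene. H6 has to pass from C6 to C4: H6-C6 breaks and H6-C4 forms. Along the chain, C6-C3 rises to a double bond, C3-C2 drops to a single bond, C2-C7 rises to a double bond and N5-C4 drops from a triple to a double bond. How high is the saddle point that this step must cross, and how far does that number differ from level to level? How much energy lies between the two ends of the step?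

The saddle point and the minima on both sides were optimised at B3LYP-D3(BJ)/def2-SVP, and every other level here is a single point on those geometries. The level is B3LYP-D3(BJ)/def2-SVP in the gas phase, the energies are given in electronic energy and a barrier is counted from the reactant at its lowest located minimum, unless something else is named. Two further levels stand beside it: B3LYP-D3(BJ)/6-31G(d), with another basis set, and ωB97X-D/def2-TZVP, with another functional and another basis set. Which way does each of them shift the barrier, and by how much? With B3LYP-D3(BJ)/def2-SVP as the reference, B3LYP-D3(BJ)/6-31G(d)//B3LYP-D3(BJ)/def2-SVP moves the barrier, counted from the reactant at its lowest located minimum, by no more than 0.1 kcal/mol, in electronic energy in the gas phase: the two values count as about the same. For the change of both functional and basis set, with B3LYP-D3(BJ)/def2-SVP as the reference, ωB97X-D/def2-TZVP//B3LYP-D3(BJ)/def2-SVP gives a barrier, counted from the reactant at its lowest located minimum, that is 2.3 kcal/mol higher, in electronic energy in the gas phase. The barriers themselves come next, in the same order of levels. On the geometries optimised at B3LYP-D3(BJ)/def2-SVP, the saddle point's and those of the minima on both sides, the barrier in electronic energy above the reactant at its lowest located minimum in the gas phase comes to 14.1 kcal/mol at B3LYP-D3(BJ)/def2-SVP, 14.2 kcal/mol at B3LYP-D3(BJ)/6-31G(d) and 16.4 kcal/mol at ωB97X-D/def2-TZVP.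

The two ends of the step remain. The step comes with a reaction energy that comes to -23.4 kcal/mol between the reactant and the product, each at its lowest located minimum, in electronic energy at B3LYP-D3(BJ)/def2-SVP in the gas phase. With the other basis set, the calculation yields a reaction energy that comes to -24.5 kcal/mol between the reactant and the product, each at its lowest located minimum, in electronic energy at B3LYP-D3(BJ)/6-31G(d)//B3LYP-D3(BJ)/def2-SVP in the gas phase. The other functional and basis set give a reaction energy that comes to -24.5 kcal/mol between the reactant and the product, each at its lowest located minimum, in electronic energy at ωB97X-D/def2-TZVP//B3LYP-D3(BJ)/def2-SVP in the gas phase.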